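What happens to the bonds in `COC(=O)[C:4]([C:7](C(=O)N(C)C)=[CH2:8])=[N+:2]=[N-:3]>>COC(=O)[C:4]1=[C:7](C(=O)N(C)C)[CH2:8][N:3]=[N:2]1`, how high is the barrier, and where on the path does the transition state lie?

One bond has to be made: C8-N3 forms, between the methylene end of the vinyl group and the terminal nitrogen of the diazo group. No bond breaks as drawn. C7-C4, a single bond in the reactant, rises to a double bond. C8-C7, a double bond in the reactant, drops to a single bond, and so does C4-N2. N2-N3 is drawn as a double bond on both sides of the arrow.

The labels tell what is linked to what. C7 is bonded to both C4 and C8, C4 is bonded to N2, and N2 is bonded to N3. The atoms N3, N2, C4, C7 and C8 therefore form a chain, and the new bond joins its two ends. The drawn product holds a five-membered ring. The ester group stands on C4 and the dimethylamide group on C7, on both sides of the arrow, and C8 carries two hydrogens on both sides as well. In the reactant N2 bears the positive formal charge and N3 the negative one, while the product is drawn with no formal charges.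

The step drawn here, read from left to right, is a 1,5-electrocyclisation of a vinyldiazo compound to a 3H-pyrazole.

The bond orders are of Wiberg's kind, in the IAO basis and the charges are IAO charges. What stays open can be put as four questions. Where on the path does the transition state lie? How far has C8-N3 come there? How high is the barrier? How many stages does the path have?

Unless something else is named, an energy here is an electronic energy at B3LYP-D3(BJ)/def2-SVP in the gas phase, and a barrier is counted from the minimum at the reactant end of the path. The path is now followed from the reactant end onward, and the pair of atoms to watch is C8 and N3, which share no bond in the reactant.

Start with the position of the saddle point. The transition state lies at 46% of the stretch of the path in which the bonds change, and judged by how far the bond changes have come, the transition state is central. At that saddle point, the gap between C8 and N3 is the thing to look at. 46% into the stretch of the path in which the bonds change, the electronic energy at B3LYP-D3(BJ)/def2-SVP in the gas phase stands at 25.8 kcal/mol above the minimum at the reactant end of the path; C8-N3 is 2.16 Å long (bond order 0.45).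

Now for the height of the climb. It comes out as a barrier in electronic energy above the minimum at the reactant end of the path at B3LYP-D3(BJ)/def2-SVP in the gas phase that comes to 25.8 kcal/mol, with a barrier in electronic energy above the minimum at the reactant end of the path at ωB97M-V/def2-TZVP//B3LYP-D3(BJ)/def2-SVP in the gas phase that comes to 27.4 kcal/mol beside it.

And where is the midpoint of the change in the new bond? C8-N3 is half changed at 52% of the stretch of the path in which the bonds change.

How many stages are there? The path has a single stage.

Then look once more at the gap between C8 and N3, now on the far side of the barrier. 95% into the stretch of the path in which the bonds change, the electronic energy at B3LYP-D3(BJ)/def2-SVP in the gas phase stands at 3.1 kcal/mol above the minimum at the reactant end of the path; C8-N3 is 1.61 Å long (bond order 0.94). The point at 95% of that stretch is not the path's end: its energy stands 6.5 kcal/mol above the minimum at the product end of the path. The step as a whole has a reaction energy in electronic energy between the minima at the two ends of the path at B3LYP-D3(BJ)/def2-SVP in the gas phase that comes to -3.4 kcal/mol.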